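The forecaster had the structures, the bonds that change, the level, the medium and the question before it, and no number from the calculation. Nothing in the drawing gives the height of the barrier, the lengths at the saddle point or the balance between bond making and bond breaking.

The step as drawn is `C/[N:8]=[CH:2]/[O:9][c:7]1ccc(-c2ccc([N+](=O)[O-])cc2)cn1>>C[N:8]([CH:2]=[O:9])[c:7]1ccc(-c2ccc([N+](=O)[O-])cc2)cn1`. The step drawn here, read from left to right, is a Chapman rearrangement.

In the reactant O9 joins the pyridine carbon C7 to C2, and C2 is doubly bonded to N8, which carries the methyl group. C7 stands next to the ring nitrogen. The pyridine ring has six atoms and stays whole on both sides of the arrow, as does the nitrophenyl group that it carries. In the product N8 is bonded to the methyl group, to C2 and to C7, and C2 is a formyl carbon doubly bonded to O9. C7-N8 forms and C7-O9 breaks, while C2-N8 drops to a single bond and O9-C2 rises to a double bond.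

From these structures the forecaster pictured N8 attacking C7 while the ring migrated from oxygen to nitrogen. It reasoned that C7 would be a good electrophile, with the neighbouring ring nitrogen and the nitrophenyl group both able to take up negative charge. The forecaster expected both to stabilise the charge gathering on the ring during attack, so the barrier should be much reduced against a plain phenyl ring. The forecaster argued that a considerable cost should remain, since the linked atoms N8, C2, O9 and C7 would force a sharp angle at C2. The forecaster reasoned that C7 would keep much of its bonding to both heteroatoms at the saddle point. C7-N8 should be only partly made, and C7-O9 should be stretched and still unbroken. The forecaster judged that making and breaking would advance similarly, and that the strongly downhill reaction would place the transition state central.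

Turning to the computed route, the path has a single stage, and the saddle point on it carries a single imaginary frequency of 542i cm-1. How high does this saddle point stand? Unless something else is named, an energy here is an electronic energy at ωB97M-V/def2-TZVP on geometries from B3LYP-D3(BJ)/def2-SVP in the gas phase and a barrier is counted from the reactant at its lowest located minimum. On the geometries optimised at B3LYP-D3(BJ)/def2-SVP, the saddle point's and those of the minima on both sides, the barrier in electronic energy above the reactant at its lowest located minimum in the gas phase comes to 38.4 kcal/mol at B3LYP-D3(BJ)/def2-SVP, 41.9 kcal/mol at M06-2X/6-31G(d), 36.6 kcal/mol at PBE0-D3(BJ)/def2-SVP, 36.2 kcal/mol at PBE0-D3(BJ)/def2-TZVP and 38.3 kcal/mol at ωB97M-V/def2-TZVP. The blind forecast of 31.0 kcal/mol for the barrier in electronic energy above the reactant at its lowest located minimum at ωB97M-V/def2-TZVP//B3LYP-D3(BJ)/def2-SVP in the gas phase lies 7.3 kcal/mol under the calculated value.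

Between the two ends of the step the calculation has a reaction energy of -21.6 kcal/mol at ωB97M-V/def2-TZVP//B3LYP-D3(BJ)/def2-SVP in the gas phase, in electronic energy, between the reactant and the product, each at its lowest located minimum. Two solvents enter as continuum models. With toluene, at B3LYP-D3(BJ)/def2-SVP, in electronic energy, a conductor-like polarizable continuum model of toluene in place of the gas phase lowers the barrier, counted from the reactant at its lowest located minimum, by 1.5 kcal/mol, and at B3LYP-D3(BJ)/def2-SVP, in electronic energy, the SMD (solvation model based on density) continuum model of toluene in place of the gas phase lowers the barrier, counted from the reactant at its lowest located minimum, by 2.1 kcal/mol. With acetonitrile, at B3LYP-D3(BJ)/def2-SVP, in electronic energy, a conductor-like polarizable continuum model of acetonitrile in place of the gas phase lowers the barrier, counted from the reactant at its lowest located minimum, by 2.8 kcal/mol, and at B3LYP-D3(BJ)/def2-SVP, in electronic energy, the SMD (solvation model based on density) continuum model of acetonitrile in place of the gas phase lowers the barrier, counted from the reactant at its lowest located minimum, by 3.4 kcal/mol.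

What of the bonds themselves? The optimised ends of the step have C7-O9 measuring 1.38 Å at the reactant end of the path and C7-N8 measuring 1.41 Å at the product end of the path. These two values frame the geometry of the saddle point. The new bond to nitrogen shows C7-N8 measuring 1.81 Å at the transition state, and the forecast of 1.95 Å for C7-N8 is 0.14 Å longer than the calculated value and counts as a hit. On the oxygen side the computed structure has C7-O9 measuring 1.68 Å. The forecast of 1.85 Å for C7-O9 is 0.17 Å longer than the calculated value.

A second view of the saddle point comes from the electrons: the charges are IAO charges and the bond orders are of Wiberg's kind, in the IAO basis, at B3LYP-D3(BJ)/def2-SVP. The two bonds at C7 stand at a C7-N8 bond order of 0.51 at the transition state and a C7-O9 bond order of 0.58. The unit of O9, C2 and N8 has an O9-C2 bond order of 1.29 and a C2-N8 bond order of 1.61. The nitrogen and the oxygen are the two atoms that trade places at C7. The calculation has N8 with a charge of -0.31 e at the reactant end of the path and N8 with a charge of -0.21 e at the transition state. On the other side it has O9 with a charge of -0.32 e at the reactant end of the path and O9 with a charge of -0.37 e at the transition state.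

The motion across the saddle point offers a further measure. Of the stretching of the two forming and breaking bonds in the imaginary mode, C7-N8 makes up 46%, and of the stretching of the two forming and breaking bonds in the imaginary mode, C7-O9 makes up 54%. Along the path C7-N8 and C7-O9 change together. Across the whole path, C7-N8 stands at 47% of its change in bond order at the transition state, and C7-O9 stands at 41% of its change in bond order. The two forming and breaking bonds have made 44% of their change in bond order on average. The blind forecast that the transition state would be central holds: the saddle point is central.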